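`COC(=O)[C@@H:8](C)[C:4](=O)[CH:9]=[N+:1]=[N-:7]`

A ketone carbonyl at C4 and a diazo group at C9 stand side by side in the reactant of `COC(=O)[C@@H:8](C)[C:4](=O)[CH:9]=[N+:1]=[N-:7]>>COC(=O)[C@@H:8](C)[CH:9]=[C:4]=O.[N:1]#[N:7]`. As drawn, from left to right, this step is a Wolff rearrangement. The reactant `COC(=O)[C@@H:8](C)[C:4](=O)[CH:9]=[N+:1]=[N-:7]` is a methyl ester whose alpha carbon, C8, is a stereocentre as drawn; C8 carries a methyl group and a hydrogen, and its bond to the ketone carbon C4 is one of those that change. C4 bears the ketone oxygen and is joined to C9. C9 carries a hydrogen and the diazo nitrogens, with N1 bonded to C9 and N7 at the end of the chain; N1 has a formal positive charge and N7 a formal negative charge. One product, `COC(=O)[C@@H:8](C)[CH:9]=[C:4]=O`, is a ketene, with C4 at its centre between C9 and the oxygen. The other product, `[N:1]#[N:7]`, is dinitrogen, in which a triple bond joins N1 and N7 and neither atom has a formal charge. The new bond on the product side is C8-C9, which links the stereocentre to the carbon that held the diazo group. C8-C4 breaks. C9-N1 breaks, and this separates the nitrogen pair from the carbon chain. C4-C9 rises to a double bond. Throughout this class one molecule becomes two; both reaction energies are differences between the separate, relaxed molecules of the two sides, product side less reactant side; the level is B3LYP-D3(BJ)/def2-SVP in the gas phase, for geometries and harmonic frequencies too; each species counts as an ideal gas at 1 atm, 298.15 K. This step's reaction energy is -20.5 kcal/mol in electronic energy and -33.8 kcal/mol in free energy: a correction of -13.3 kcal/mol. One molecule ends as two, so vibration has turned into free motion: the entropy term alone comes to -11.3 kcal/mol; the remaining -2.0 kcal/mol of the correction comes from zero-point energy and thermal enthalpy. Class aside, over 8,144 computed steps in which one molecule becomes two, none larger than 24 non-hydrogen atoms, the correction has a median of -15.1 kcal/mol, and four in five lie between -17.1 kcal/mol and -13.3 kcal/mol; a step of an unknown class can go by this: take 15.1 kcal/mol off its electronic reaction energy, give or take 2.0 kcal/mol. The margin is too narrow for some kinds of splitting, though, which take off about 18 kcal/mol. Set apart as this class, 110 counted steps show a median correction of -12.7 kcal/mol, with -13.3 kcal/mol to -12.1 kcal/mol for four in five; this step's own correction lies at the lower end of that range. With the class known, take 12.7 kcal/mol off a further step's electronic reaction energy to get the one in free energy, with a margin of 0.6 kcal/mol, as far as that range reaches from the median; both margins are on the correction between the two kinds of energy, neither on the level's own error. This step by the coarser rule: -35.6 kcal/mol, against -33.8 kcal/mol from the calculation, a gap of 1.8 kcal/mol, inside that rule's margin of 2.0 kcal/mol. The class's rule yields -20.5 kcal/mol less 12.7 kcal/mol, that is -33.2 kcal/mol, and leaves 0.6 kcal/mol to the computed -33.8 kcal/mol: inside the class's margin of 0.6 kcal/mol; the nearer estimate is the class's. With the geometries unchanged, a better level, ωB97M-V/def2-TZVP, gives this step an electronic reaction energy of -32.6 kcal/mol.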